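The forecaster could see the two drawn reactants, the drawn product and which bonds change; it could see no energy and no geometry from any calculation. The reactants are `C[CH:3]=O` and `N=[C:9]=[O:5]`, and the product is `[H]/N=[CH:9]\[O:5][C:3](C)=O`. Reading the drawings side by side, C3-H3 breaks, H3-C9 forms and C3-O5 forms, so the aldehyde hydrogen is found on the central carbon of the other reactant, and O5 now sits between C9 and C3. The reacting atoms H3, C3, O5 and C9 make a ring of four atoms at the saddle point.

The forecaster reasoned that C9 should take up a hydride readily. It reasoned that C3 would become acylium-like as H3 leaves, so that C3 should accept a lone pair of O5. The forecaster thought that both new bonds would have to be made within one closed ring of four atoms, which it expected to give poor orbital alignment for the hydrogen shift. The forecaster held that such a constrained transfer between two neutral closed-shell molecules should cost a good deal of energy, and it guessed its barrier on those grounds. The forecaster judged that bond making and bond breaking would be balanced and that the overall energy change would be small, so it expected a central transition state. It thought that C9 would pull strongly on the hydrogen, so the H3-C9 contact was expected to be the more developed of the two new bonds. The forecaster expected C3-O5 to be the less developed one, longer than in the final ester but already bonding.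

Now to the geometry of the saddle point, where the calculation gives 1.28 Å for H3-C9 and 2.01 Å for C3-O5 and 1.49 Å for C3-H3 at the transition state. To judge what these distances mean for the bonding, one convention is needed: the charges are IAO charges and the bond orders are of Wiberg's kind, in the IAO basis, at B3LYP-D3(BJ)/def2-SVP on the data set's geometries. On that footing the calculation gives H3-C9 with a bond order of 0.52 at the transition state, C3-O5 with a bond order of 0.28 and C3-H3 with a bond order of 0.31. The bond between the carbon and oxygen atoms of the cumulene also responds, and the calculation gives C9-O5 with a bond order of 1.38. On how far each new bond has come: H3-C9 stands at 57% of its change in bond order, and C3-O5 stands at 28% of its change in bond order. For the two new bonds set against one another, at the transition state, C3-O5 is less advanced than H3-C9. Over the whole set, the three forming and breaking bonds have made 50% of their change in bond order on average at the transition state. The calculation also gives a synchronicity of 0.77 at the transition state.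

The height of the barrier is the remaining question, and the energies need their convention: unless something else is named, an energy here is an electronic energy at B3LYP-D3/TZVP in the gas phase, and a barrier is counted from the separate reactants, each as the data set optimised it on its own. The energies are the RGD1 data set's own, at B3LYP-D3/TZVP; the set assigned the saddle point to this reaction with a trained classifier and reports no path followed from it at a DFT level; bond orders and charges are ours, at B3LYP-D3(BJ)/def2-SVP on the data set's geometries. For the forward direction the calculation gives a 56.2 kcal/mol barrier in electronic energy at B3LYP-D3/TZVP in the gas phase (above the separate reactants, each as the data set optimised it on its own). Between the two sides it gives a reaction energy of -5.3 kcal/mol in electronic energy at B3LYP-D3/TZVP in the gas phase (between the molecules of the two sides, each as the data set optimised it on its own). For the way back it gives a reverse barrier of 61.4 kcal/mol in electronic energy at B3LYP-D3/TZVP in the gas phase (above the product as the data set optimised it on its own).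

That leaves the four guesses, taken one at a time. On the hydrogen's new bond: the blind forecast of 1.40 Å for H3-C9 at the transition state came out 0.12 Å too long, which counts as a hit. On the bond that closes the ring: the forecast of 1.90 Å for C3-O5 came out 0.11 Å too short, which counts as a hit. On the look of the saddle point: the blind forecast that the transition state would be central holds: this is a central transition state. On the energy: the blind forecast of 42.0 kcal/mol for the barrier in electronic energy at B3LYP-D3/TZVP in the gas phase (above the separate reactants, each as the data set optimised it on its own) came out 14.2 kcal/mol too low.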